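Question: what does the step `CC(C)(C)S[C:4]([O:6][CH2:3][CH:2]=[CH2:5])=[S:8]>>CC(C)(C)S[C:4](=[O:6])[S:8][CH2:5][CH:2]=[CH2:3]` change at its atoms, and how does this step stand in its class? S8-C5 has to be made and O6-C3 has to be broken. As drawn, from left to right, this step is a [3,3] rearrangement of an O-allylic thiono compound to the S-allylic thiolo compound, drawn as one step. The reactant is a thiono compound: C4 is double-bonded to S8 and single-bonded to O6 and to a further sulfur atom, and that further sulfur bears a carbon with three methyl groups. O6 carries the allyl chain: C3 is a methylene carbon bonded to O6 and to C2, C2 bears one hydrogen, and C5 is the methylene end, joined to C2 by a double bond. In the product, a thiolo compound, S8 bears the allyl chain through C5, now a methylene carbon bonded to sulfur, and C3 is the methylene end. C4-O6 rises to a double bond and S8-C4 drops to a single bond, while C3-C2 rises to a double bond and C2-C5 drops to a single bond. Electronic energies in the gas phase are used throughout; the geometries come from B3LYP-D3(BJ)/def2-SVP and stay the same at both levels; reaction energies are differences between the reactant and the product, each at its lowest located minimum. From B3LYP-D3(BJ)/def2-SVP to ωB97M-V/def2-TZVP this step's reaction energy goes from -14.9 kcal/mol to -16.0 kcal/mol; that is a shift of -1.1 kcal/mol. Among the 344 steps counted for this class, the median shift is -1.3 kcal/mol and eight of ten fall between -1.9 kcal/mol and -0.8 kcal/mol; among those counted, this step lies inside that span. As to a further step of the class, its reaction energy at B3LYP-D3(BJ)/def2-SVP less 1.3 kcal/mol stands for the one at ωB97M-V/def2-TZVP, with a margin of 0.6 kcal/mol, that span's farthest reach from its median; the margin tells how well the one level can stand in for the other in this class, not how accurate either is. On this step: -14.9 kcal/mol less 1.3 kcal/mol gives -16.2 kcal/mol; at ωB97M-V/def2-TZVP the calculation gives -16.0 kcal/mol, a gap of 0.2 kcal/mol, inside the margin.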